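We start where the forecaster starts, with the bare structures on the board: `C[N:4](C)CC1CC1.C[CH2:8][Cl:1]>>C[N+:4](C)(CC1CC1)[CH2:8]C.[Cl-:1]`. The forecaster pictured N4 coming at C8 from the back side and pushing chloride out in a single move. As drawn, from left to right, this step is a Menshutkin reaction (an amine with an alkyl halide). Partner A is `C[N:4](C)CC1CC1`, which bears N4, and partner B is `C[CH2:8][Cl:1]`, which bears Cl1 and C8.

Let us read the drawing slowly before we ask for anything else. Partner A has a tertiary nitrogen with two methyl groups and a methylene group, and that methylene leads on to a three-membered carbon ring. Partner B is a two-carbon chain with the chlorine on its methylene end. That methylene carbon is C8, and it also bears the methyl group of the chain. On the right of the arrow N4-C8 forms and C8-Cl1 breaks, so two neutral molecules become a cation and a chloride anion.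

Now we follow the forecaster through these features, one at a time. The forecaster reasoned that the ring would stand one carbon away from the nitrogen and would stay out of conjugation with its lone pair. The forecaster judged N4 a fairly good nucleophile. The methyl group on C8 should raise the barrier a little at the five-coordinate carbon. The forecaster argued that chloride would be only a reasonable leaving group and would push the barrier up. The forecaster reasoned that charge would be created from neutral partners, and it thought that the polar medium would help the transition state. The forecaster expected the carbon-chlorine bond to need a good stretch before the new nitrogen-carbon bond was well formed, and it reasoned that this stretch would keep the barrier up. The forecaster pictured the carbon-chlorine bond clearly lengthened at the transition state, and it expected the forming bond to be still long. The forecaster reasoned that bond formation would have come about as far as bond breaking, and it concluded that the transition state would be central.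

With that on the left of the board, we turn to the calculation on the right. We need one convention in place: unless something else is named, an energy here is an electronic energy at M06-2X/def2-TZVP on geometries from B3LYP-D3(BJ)/ma-def2-SVP (with p functions on hydrogen) in a conductor-like polarizable continuum model of acetonitrile, and a barrier is counted from the separated molecules; the geometries were optimised in that medium too.

The separate partners come up for discussion ahead of any barrier. Which pairing of occupied and empty orbital stands closer? For one pairing we have the HOMO of partner A at -5.8 eV at B3LYP-D3(BJ)/ma-def2-SVP (with p functions on hydrogen) and the LUMO of partner B at 0.1 eV at B3LYP-D3(BJ)/ma-def2-SVP (with p functions on hydrogen). For the reverse pairing we have the HOMO of partner B at -8.3 eV at B3LYP-D3(BJ)/ma-def2-SVP (with p functions on hydrogen) and the LUMO of partner A at 0.3 eV at B3LYP-D3(BJ)/ma-def2-SVP (with p functions on hydrogen). The gap from the HOMO of partner A to the LUMO of partner B at B3LYP-D3(BJ)/ma-def2-SVP (with p functions on hydrogen), 5.9 eV, is smaller than the gap from the HOMO of partner B to the LUMO of partner A at B3LYP-D3(BJ)/ma-def2-SVP (with p functions on hydrogen), 8.6 eV.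

What does it cost to bring the two partners into their transition-state shapes? The electronic distortion energy of partner A at B3LYP-D3(BJ)/ma-def2-SVP (with p functions on hydrogen) in a conductor-like polarizable continuum model of acetonitrile, 0.8 kcal/mol, is smaller than that of partner B, 17.8 kcal/mol. The other term is an electronic interaction energy of -11.1 kcal/mol between the two distorted partners at the transition state at B3LYP-D3(BJ)/ma-def2-SVP (with p functions on hydrogen) in a conductor-like polarizable continuum model of acetonitrile. The 0.8 kcal/mol of electronic energy to distort partner A, the 17.8 kcal/mol of electronic energy to distort partner B and the electronic interaction energy of -11.1 kcal/mol between them add up to the barrier of 7.5 kcal/mol in electronic energy above the separated molecules at B3LYP-D3(BJ)/ma-def2-SVP (with p functions on hydrogen) in a conductor-like polarizable continuum model of acetonitrile.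

One energy remains to go on the board. The barrier we carry through this discussion is a 15.3 kcal/mol barrier in electronic energy above the separated molecules at M06-2X/def2-TZVP//B3LYP-D3(BJ)/ma-def2-SVP (with p functions on hydrogen) in a conductor-like polarizable continuum model of acetonitrile. The blind forecast of 25.0 kcal/mol for the barrier in electronic energy above the separated molecules at M06-2X/def2-TZVP//B3LYP-D3(BJ)/ma-def2-SVP (with p functions on hydrogen) in a conductor-like polarizable continuum model of acetonitrile lies 9.7 kcal/mol over the calculated value. For the whole step we write down a -20.7 kcal/mol reaction energy in electronic energy between the separate, relaxed molecules of the two sides at M06-2X/def2-TZVP//B3LYP-D3(BJ)/ma-def2-SVP (with p functions on hydrogen) in a conductor-like polarizable continuum model of acetonitrile.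

Now we draw the transition state itself, beginning with the bond to chlorine. We start from C8-Cl1 measuring 1.85 Å at the reactant end of the path. The optimised structure has C8-Cl1 measuring 2.29 Å at the transition state. The forecast of 2.32 Å for C8-Cl1 is 0.03 Å longer than the calculated value and counts as a hit.

The bond to nitrogen is next on the board. The computed geometry gives N4-C8 measuring 2.33 Å. The forecast of 2.10 Å for N4-C8 is 0.23 Å shorter than the calculated value. For comparison we note N4-C8 measuring 1.53 Å at the product end of the path. The transition state also carries an angle N4-C8-Cl1 of 159° at the transition state.

Where does the charge sit along the way? We fix our terms here: by bond order is meant the Wiberg bond order in the IAO basis, by charge the IAO charge, at B3LYP-D3(BJ)/ma-def2-SVP (with p functions on hydrogen). N4 carries a charge of -0.25 e on N4 at the reactant end of the path and then a charge of -0.16 e on N4 at the transition state. C8 carries a charge of -0.18 e on C8 at the reactant end of the path and then a charge of -0.06 e on C8 at the transition state. Cl1 carries a charge of -0.21 e on Cl1 at the reactant end of the path and then a charge of -0.61 e on Cl1 at the transition state. Partner A has given up 0.23 e of charge at the transition state, and partner B has taken up 0.23 e of charge at the transition state.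

How far have the two bonds come? The calculation puts down an N4-C8 bond order of 0.27 at the transition state and a C8-Cl1 bond order of 0.50. N4-C8 has covered 29% of the way to its product bond order, and C8-Cl1 has covered 47% of the way to its product bond order. On average the two forming and breaking bonds stand at 38% of their change in bond order. The blind forecast that the transition state would be central does not hold: this is an early transition state.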